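`C=C[C:9]#[N+:3][O-:7].C[C:8](F)=[CH2:4]`

The bonds change within a ring of five atoms, C9, N3, O7, C8 and C4, which is also the ring that the reacting atoms form at the transition state. Three of these atoms come from `C=CC#[N+][O-]`, written with labels as `C=C[C:9]#[N+:3][O-:7]`: the carbon C9, which also carries a vinyl group, the positively charged nitrogen N3, and the negatively charged oxygen O7. The other two come from `C=C(C)F`, with labels `C[C:8](F)=[CH2:4]`, where C4 is the methylene end of the alkene and C8 carries a methyl group and a fluorine atom. The product is `C=C[C:9]1=[N:3][O:7][C@@:8](C)(F)[CH2:4]1`. In it C9-C4 is a new bond and O7-C8 is a new bond, and these two close the ring. Within the partners, C9-N3 is drawn triple in the reactant and double in the product, and C4-C8 drops to a single bond. The vinyl group on C9 stays as drawn throughout.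

The drawn structures leave several things open. Do the carbon-carbon and the carbon-oxygen bond change together or one after the other? Where on the path does the transition state lie? How high is the barrier?

Two conventions are needed for the walk along the path: bond orders are Wiberg bond orders in the IAO basis, and the level is B3LYP-D3(BJ)/def2-SVP in the gas phase and the energies are given in electronic energy, unless something else is named; a barrier is counted from the complex of the two partners.

The place to look at the reactant end is the pair of gaps that have to close, one between C9 and C4 and one between O7 and C8. In the calculation, at 1% of the stretch of the path in which the bonds change the electronic energy at B3LYP-D3(BJ)/def2-SVP in the gas phase is 10.8 kcal/mol above the complex of the two partners, with C9-C4 at 2.56 Å (bond order 0.06), O7-C8 at 2.64 Å (0.04).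

The next thing to look at is the top of the energy profile, again through the same two contacts, their lengths and their bond orders. The computed path shows that at 26% of that stretch the energy is 16.0 kcal/mol, with C9-C4 at 2.22 Å (bond order 0.28), O7-C8 at 2.43 Å (0.16). As to the position of the saddle point, the transition state lies at 26% of the stretch of the path in which the bonds change.

The height of this point above its reference is the barrier of the step. The geometry level yields a barrier in electronic energy above the complex of the two partners at B3LYP-D3(BJ)/def2-SVP in the gas phase that comes to 16.0 kcal/mol. A single-point energy on the same geometries leads to a barrier in electronic energy above the complex of the two partners at ωB97M-V/def2-TZVP//B3LYP-D3(BJ)/def2-SVP in the gas phase that comes to 18.4 kcal/mol.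

There remains the question of sequence for the two ring-closing bonds, which is judged over the whole stretch toward the product end. On this the calculation finds that along the path C9-C4 changes before O7-C8.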